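`CC(=O)[CH:2]=[N+:8]=[N-:9].CS[CH:4]=[CH2:1]`

Student: If I quote a barrier for this cycloaddition, how far does the number move when the level of theory changes?

Tutor: Begin with the bonds. Two new bonds are made: C2-C1 forms and N9-C4 forms. In `CC(=O)[CH:2]=[N+:8]=[N-:9]` the carbon C2 carries the acetyl group and is joined to N8, which in turn is joined to the terminal N9. In `CS[CH:4]=[CH2:1]` the carbon C4 carries the methylthio group and C1 is the methylene end. C1-C4 drops to a single bond, and C2-N8 drops to a single bond as well. The result is the ring of `CS[C@@H:4]1[N:9]=[N:8][C@@H:2](C(C)=O)[CH2:1]1`. At the saddle point the reacting atoms form a ring of five atoms, and the acetyl carbonyl group is s-trans to the reacting C2-N8 double bond.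

Now the question of height needs a convention. For the energies, what follows is electronic energy at B3LYP-D3(BJ)/def2-SVP in the gas phase wherever nothing else is named, with each barrier counted from the separated molecules. The saddle point and the minima on both sides were optimised there, and every other level is a single point on those structures.

How high is the climb at the geometry's own level? The calculation gives a barrier in electronic energy above the separated molecules at B3LYP-D3(BJ)/def2-SVP in the gas phase that comes to 14.6 kcal/mol. Alongside it stands a reaction energy of -27.5 kcal/mol in electronic energy between the separate, relaxed molecules of the two sides at B3LYP-D3(BJ)/def2-SVP in the gas phase.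

What happens with the closest relative by name? The calculation gives a barrier in electronic energy above the separated molecules at B3LYP/def2-SVP//B3LYP-D3(BJ)/def2-SVP in the gas phase that comes to 22.2 kcal/mol. As for the shift, going from B3LYP-D3(BJ)/def2-SVP to B3LYP/def2-SVP//B3LYP-D3(BJ)/def2-SVP, in electronic energy in the gas phase, raises the barrier, counted from the separated molecules, by 7.5 kcal/mol. For the reaction itself we find a reaction energy of -21.2 kcal/mol in electronic energy between the separate, relaxed molecules of the two sides at B3LYP/def2-SVP//B3LYP-D3(BJ)/def2-SVP in the gas phase.

Next, keep the basis set and move on through the other names. The calculation gives a barrier in electronic energy above the separated molecules at ωB97M-V/def2-SVP//B3LYP-D3(BJ)/def2-SVP in the gas phase that comes to 15.7 kcal/mol. Here going from B3LYP-D3(BJ)/def2-SVP to ωB97M-V/def2-SVP//B3LYP-D3(BJ)/def2-SVP, in electronic energy in the gas phase, raises the barrier, counted from the separated molecules, by 1.1 kcal/mol. Then comes a barrier in electronic energy above the separated molecules at ωB97X-D/def2-SVP//B3LYP-D3(BJ)/def2-SVP in the gas phase that comes to 17.8 kcal/mol. In this case going from B3LYP-D3(BJ)/def2-SVP to ωB97X-D/def2-SVP//B3LYP-D3(BJ)/def2-SVP, in electronic energy in the gas phase, raises the barrier, counted from the separated molecules, by 3.2 kcal/mol.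

Finally, what does the other basis set give? The calculation gives a barrier in electronic energy above the separated molecules at ωB97X-D/def2-TZVP//B3LYP-D3(BJ)/def2-SVP in the gas phase that comes to 20.8 kcal/mol. Against the geometry's own level, going from B3LYP-D3(BJ)/def2-SVP to ωB97X-D/def2-TZVP//B3LYP-D3(BJ)/def2-SVP, in electronic energy in the gas phase, raises the barrier, counted from the separated molecules, by 6.2 kcal/mol.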